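A: Here is the structure: `FC(F)([C@](O)(C([N:7]1[CH2:6][CH2:4][N:2](C(C2CCCCC2)=O)[C@H:5]([CH3:3])[CH2:1]1)=O)C)F`.

B: Start at the end with the trifluoromethyl group. Its carbon also carries a methyl group and a hydroxyl group, and the drawing fixes its configuration. The same carbon is bonded to an amide carbonyl.

A: That carbonyl lands on N7, and N7 sits in the ring C5-C1-N7-C6-C4-N2, where N2 bonds back to C5. N2 carries a second amide carbonyl, and that one leads out to a cyclohexane ring.

B: C1, C4 and C6 are plain methylene groups, while C5 holds the methyl group C3 and a hydrogen.

A: This ring is the part that moves.

B: The motion is a piperazine ring moving out of its chair.

A: Both ring nitrogens are amide nitrogens, and C3 is the only ring substituent on carbon. How was the path followed?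

B: Both energies and geometries were taken from OrbMol v2, a neural network potential.

A: Where does C3 stand, and which shapes does the ring take?

B: In the chair, C3 on C5 is axial. A chair lies at the start and a twist-boat at the end.

A: How does this chair rank against the other one?

B: Whether this chair is the lower of the two was not computed.

A: How deep is the pucker along the path, and does N7 stay flat?

B: At the top the total pucker of the ring comes to 0.59 Å; it is 0.55 Å in the chair and 0.72 Å in the twist-boat. In the chair the sum of the three bond angles at N7 is about 360°, at the top 360°, in the twist-boat about 360°.

A: What stands behind those geometries?

B: The potential imitates ωB97M-V/def2-TZVPD.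

A: And what does the motion cost in energy?

B: The zero is the first minimum, in gas-phase electronic energy.

A: Starting from the chair, the ring crosses a barrier of 7.8 kcal/mol.

B: The barrier belongs to one initial conformer.

A: Where does the path end?

B: The second minimum sits 1.7 kcal/mol above the first. The twist-boat faces a barrier of 6.1 kcal/mol for the way back.

A: And beyond the twist-boat?

B: This is the first leg of a ring inversion; the way on to the other chair was not computed.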